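We start at the reactant end of the path, with both partners drawn on the board and every bond still as it stands in them: `Clc1cccc([N:5]=[N+:2]=[N-:4])c1.C/[CH:8]=[CH:1]\C=O>>C[C@H:8]1[N:5](c2cccc(Cl)c2)[N:2]=[N:4][C@H:1]1C=O`. The step drawn here, read from left to right, is a 1,3-dipolar cycloaddition of an azide to an alkene.

Let us read the left side slowly. The azide is a chain of three nitrogens: N5 carries the aromatic ring, whose chlorine stands meta to it, N2 sits in the middle with the formal plus charge, and N4 sits at the end with the formal minus charge. The other partner is a chain of four carbons: C8 carries the methyl group, C1 carries the carbonyl group, and the double bond C8-C1 joins them.

Now the right side. It holds a five-membered ring, and going round it we meet N5, N2, N4, C1, C8 and then N5 again. N5 is now joined to C8 and N4 to C1, so two bonds form: N5-C8 and N4-C1. In the drawing, C8-C1 drops to a single bond, and N5-N2 drops to a single bond. Between N2 and N4 the drawing shows a double bond on both sides.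

Two conventions serve us for the whole walk. For everything that comes, the level is B3LYP-D3(BJ)/def2-SVP in the gas phase, the energies are given in electronic energy and a barrier is counted from the complex of the two partners, unless something else is named. Also, by bond order is meant the Wiberg bond order in the IAO basis, by charge the IAO charge.

Take the two pairs, N5 with C8 and N4 with C1: once 2% of the stretch of the path in which the bonds change lies behind, the electronic energy at B3LYP-D3(BJ)/def2-SVP in the gas phase has come to 9.5 kcal/mol above the complex of the two partners; N5-C8 measures 2.50 Å (bond order 0.07), N4-C1 measures 2.70 Å (0.04).

The reacting atoms at the transition state form a ring of five atoms, and the carbonyl group on C1 is s-cis there, its oxygen on the same side of its bond to C1 as the double bond C8-C1. Where does the transition state lie? 47% of the stretch of the path in which the bonds change lies before the transition state.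

How high does it stand? The calculation finds a barrier that comes to 19.1 kcal/mol in electronic energy above the complex of the two partners at B3LYP-D3(BJ)/def2-SVP in the gas phase. Beside it we set a barrier that comes to 22.6 kcal/mol in electronic energy above the complex of the two partners at ωB97M-V/def2-TZVP//B3LYP-D3(BJ)/def2-SVP in the gas phase.

How far have the two forming bonds come at that point? The two forming bonds have made 37% of their change in bond order at the transition state, on average: by that measure (under 40% early, over 60% late) it is early; where it lies on the way, in per cent of the stretch, is another measure.

The path has a single stage.

On the other side of the saddle we take up N5-C8 and N4-C1 once more: once 100% of the stretch of the path in which the bonds change lies behind, the electronic energy at B3LYP-D3(BJ)/def2-SVP in the gas phase has come to 7.7 kcal/mol below the complex of the two partners; N5-C8 measures 1.54 Å (bond order 0.90), N4-C1 measures 1.56 Å (0.92). The point at 100% of that stretch is not the path's end: its energy stands 7.4 kcal/mol above the minimum at the product end of the path. The calculation gives a reaction energy of -15.1 kcal/mol in electronic energy between the minima at the two ends of the path at B3LYP-D3(BJ)/def2-SVP in the gas phase.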